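`COC[C:9](=[C:5]=[O:4])[C:6](C)=[O:7].C[C:1]#[CH:2]>>COC[c:9]1[c:5](=[O:4])[cH:2][c:1](C)[o:7][c:6]1C`

`CC(C)C[C:9]([C:6](C)=[O:7])=[C:5]=[O:4].C[C:1]#[CH:2]>>CC(C)C[c:9]1[c:6](C)[o:7][c:1](C)[cH:2][c:5]1=[O:4]`

Taken from left to right as drawn, each of the two reactions is a [4+2] cycloaddition of an alpha-oxoketene with an alkyne to a 4H-pyran-4-one.

The single change between the two structures is the group on C9: methoxymethyl in the methoxymethyl member, isobutyl in the isobutyl member. On the left-hand side of each reaction stand two molecules. One is the alpha-oxoketene, in which C9 is double-bonded to C5, C5 is double-bonded to O4, and C9 is singly bonded to C6, a ketone carbon that carries O7. The other is the alkyne, with its triple bond C1-C2, a methyl group on C1 and a hydrogen on C2. On the right-hand side stands one molecule, with a six-membered ring of O7, C1, C2, C5, C9 and C6. The right-hand side has two bonds that the left-hand side lacks: O7-C1 and C5-C2. No connection between two atoms is gone in either member. O7-C6 drops to a single bond, C9-C5 drops to a single bond, C1-C2 drops to a double bond, and C6-C9 rises to a double bond. On both sides of each reaction the changed group stands on C9, an atom whose bonds to C5 and C6 change, and next to C5, one end of the new bond C5-C2.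

The same structures, optimised at B3LYP-D3(BJ)/def2-SVP, are used for both kinds of energy, and the harmonic frequencies come from that level; which member has the lower, that is the more negative, reaction energy is said only for differences above 1.0 kcal/mol; both reaction energies are defined alike: the difference between the separate, relaxed molecules of the two sides, with the left-hand side subtracted; the level B3LYP-D3(BJ)/def2-SVP and the gas phase are common to the four reaction energies; each free energy is that of ideal gases at 1 atm and 298.15 K; both reactions join two molecules into one; the entropy lost with the free motion of two molecules enters only the free energy, with a plus sign.

The reaction energies in electronic energy are -64.9 kcal/mol (the methoxymethyl member) and -64.9 kcal/mol (the isobutyl member); the two are the same to the tenth: too close to call.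

In free energy, -46.4 kcal/mol is computed as the reaction energy of the methoxymethyl member, -45.2 kcal/mol as that of the isobutyl member; the difference comes to 1.2 kcal/mol, and the lower value belongs to the methoxymethyl member.

Run the isobutyl member's reaction forwards and the methoxymethyl member's backwards, on paper: the energy of that exchange is the isobutyl member's reaction energy less the methoxymethyl member's.

As the kind of energy changes, the methoxymethyl member's reaction energy shifts by +18.5 kcal/mol, the isobutyl member's by +19.7 kcal/mol; the difference between the two changes by 1.2 kcal/mol, from 0.0 kcal/mol to +1.2 kcal/mol.

The count for this class covers 333 pairs built from 229 reactions: 0.5 kcal/mol is the median size of a difference's change, 18.8 kcal/mol that of a reaction energy's shift; in eight pairs out of ten the change is 1.1 kcal/mol or less; of 217 pairs with a lower member in electronic energy, that member is still the lower in free energy in 201, the other one in none, and the call is too close in 16; this pair is one of the pairs counted for the class.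

In the case of one more pair from this class, the difference in free energy can be put equal to the one in electronic energy, a rule that is off by 1.1 kcal/mol or less eight times out of ten; the ranking is kept in 201 of 217 ranked pairs; for a single reaction energy the median shift is 18.8 kcal/mol: at least twice a difference's 0.5 kcal/mol; agreement between the two settings is counted; the accuracy of the harmonic treatment is a separate matter.

This pair: a change of 1.2 kcal/mol in the difference, outside the 1.1 kcal/mol that covers eight pairs in ten; the call is too close in electronic energy; in free energy the lower reaction energy belongs to the methoxymethyl member.

How often such an estimate holds was counted on some computed cases of the class; for further cases it may hold less often.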